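`Fc1cccc([C:3]#[N+:6][O-:5])c1.C[C:1]#[C:7]Br>>C[c:1]1[o:5][n:6][c:3](-c2cccc(F)c2)[c:7]1Br`

`CC[C:3]#[N+:6][O-:5].C[C:1]#[C:7]Br>>CC[c:3]1[n:6][o:5][c:1](C)[c:7]1Br`

As drawn, from left to right, either reaction is a 1,3-dipolar cycloaddition of a nitrile oxide to an alkyne.

The 3-fluorophenyl member and the ethyl member share one alkyne, a propyne chain in which C1 carries a methyl group, C7 carries a bromine, and C1 and C7 are joined by a triple bond. They also share the reacting unit of the other molecule, the chain C3, N6, O5: C3 is triply bonded to N6, N6 bears a formal positive charge, and O5, singly bonded to N6, bears a formal negative charge. In each reaction two bonds form, C3-C7 and O5-C1, and no bond breaks as drawn. C3-N6 and C7-C1, triple in the reactants, stand in each product as bonds of the ring, and N6-O5 stays in that ring. The one group that differs sits directly on C3, an atom that gains a bond. In the 3-fluorophenyl member it is a phenyl ring bonded to C3 through one ring carbon, and the ring carbon holding the fluorine lies three bonds from C3. In the ethyl member it is an ethyl group. Each product is an isoxazole, a five-membered ring running O5, N6, C3, C7, C1, with the varied group on C3, bromine on C7 and methyl on C1.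

The energies in both media rest on the geometries optimised in the gas phase; a barrier means, for both members, the height above the separated molecules; every barrier below is an electronic energy at B3LYP-D3(BJ)/def2-SVP; a gap is called only where it is larger than 1.0 kcal/mol.

For the 3-fluorophenyl member the barrier in the gas phase is 11.9 kcal/mol, for the ethyl member it is 10.5 kcal/mol: the two lie 1.4 kcal/mol apart, and the ethyl member has the lower barrier.

In a conductor-like polarizable continuum model of toluene one finds a barrier of 13.0 kcal/mol for the 3-fluorophenyl member and of 12.0 kcal/mol for the ethyl member; with 1.0 kcal/mol between the two, the barriers are too close to call.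

Going from the gas phase to the conductor-like model of toluene, the barrier of the 3-fluorophenyl member moves by +1.1 kcal/mol, that of the ethyl member by +1.5 kcal/mol; taken as the ethyl member's barrier less the 3-fluorophenyl member's, the gap is -1.4 kcal/mol in the gas phase and -1.0 kcal/mol in the conductor-like model of toluene, a move of 0.4 kcal/mol.

Taking the counted pairs of the class together, 244 pairs of 171 reactions, a single barrier moves by a median of 1.1 kcal/mol, the gap of a pair by a median of 0.2 kcal/mol, signs left aside; eight of ten gaps stay within 0.5 kcal/mol; of the 130 pairs with a called gap in the gas phase the order is the same in the conductor-like model of toluene for 116, the other way round for none and too close to call for 14; this pair is among those counted.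

Where a further pair of the class comes in, the gap in the gas phase carries over to the conductor-like model of toluene as it is, within 0.5 kcal/mol in eight cases of ten; the barriers themselves move at least twice as far: 1.1 kcal/mol in the median against 0.2 kcal/mol; the 0.5 kcal/mol comes from the spread of the gaps' moves and says nothing of the error of the continuum model.

The gap of this pair moves by 0.4 kcal/mol, which lies within the 0.5 kcal/mol that covers eight cases of ten; the ethyl member has the lower barrier in the gas phase; in the conductor-like model of toluene the two are too close to call.

How often such an estimate holds was counted on some computed cases of the class; for further cases it may hold less often.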